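`C[N:8]([N:2]=[O:4])[CH:9]=O`

Start with the ring, class: at the saddle point the reacting atoms N8, N2, O4 and C9 form a ring of four atoms. Look at the reactant, `C[N:8]([N:2]=[O:4])[CH:9]=O`. N8 carries three things: a methyl group, the nitroso nitrogen N2 and the formyl carbon C9. O4 is the oxygen at the end of the nitroso group, and it is joined to N2 alone. Now look at the product, `C/[N:8]=[N:2]/[O:4][CH:9]=O`. Where has the formyl group gone? It has left N8 and sits on O4. Read the whole step as `C[N:8]([N:2]=[O:4])[CH:9]=O>>C/[N:8]=[N:2]/[O:4][CH:9]=O`.

Which bonds must change for that? C9-O4 forms. N8-C9 breaks. In the drawings N8-N2 rises to a double bond and N2-O4 drops to a single bond. So the formyl group walks from one end of a chain of three atoms to the other end, and the four atoms close up around it on the way. The methyl group and the formyl oxygen stay where they are, each on its own atom.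

You now have the step. What do you still want to know? How high is the barrier for this shift of the formyl group? And how much does that number move when the level of theory is changed while the structures are kept?

You need a convention before any number: energies are given in electronic energy at B3LYP-D3(BJ)/def2-SVP in the gas phase, unless something else is named, and a barrier is counted from the minimum at the reactant end of the path. At that starting level the calculation gives a barrier of 29.3 kcal/mol in electronic energy above the minimum at the reactant end of the path at B3LYP-D3(BJ)/def2-SVP in the gas phase.

Now take the other levels one after another, going by their names. With the same basis set, the calculation gives a barrier of 28.7 kcal/mol in electronic energy above the minimum at the reactant end of the path at B3LYP/def2-SVP//B3LYP-D3(BJ)/def2-SVP in the gas phase. Next, what comes out at the second of them? There the calculation gives a barrier of 30.2 kcal/mol in electronic energy above the minimum at the reactant end of the path at M06-2X/def2-TZVP//B3LYP-D3(BJ)/def2-SVP in the gas phase. And the third? The calculation gives a barrier of 27.9 kcal/mol in electronic energy above the minimum at the reactant end of the path at ωB97M-V/def2-TZVP//B3LYP-D3(BJ)/def2-SVP in the gas phase.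

The reaction energies deserve a paragraph to themselves. Where does the product lie against the reactant? The calculation gives a reaction energy in electronic energy between the minima at the two ends of the path at B3LYP-D3(BJ)/def2-SVP in the gas phase that comes to 8.4 kcal/mol. Then comes a reaction energy in electronic energy between the minima at the two ends of the path at B3LYP/def2-SVP//B3LYP-D3(BJ)/def2-SVP in the gas phase that comes to 7.4 kcal/mol. After that the calculation gives a reaction energy in electronic energy between the minima at the two ends of the path at M06-2X/def2-TZVP//B3LYP-D3(BJ)/def2-SVP in the gas phase that comes to 3.9 kcal/mol. Finally there is a reaction energy in electronic energy between the minima at the two ends of the path at ωB97M-V/def2-TZVP//B3LYP-D3(BJ)/def2-SVP in the gas phase that comes to 3.9 kcal/mol.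

Back to the barrier, and to the second question. How does each number stand against the one you started from? Take them in the same order as above. Set against B3LYP-D3(BJ)/def2-SVP, B3LYP/def2-SVP//B3LYP-D3(BJ)/def2-SVP moves the barrier, counted from the minimum at the reactant end of the path, by 0.6 kcal/mol, which counts as about the same, both in electronic energy in the gas phase. Set against B3LYP-D3(BJ)/def2-SVP, M06-2X/def2-TZVP//B3LYP-D3(BJ)/def2-SVP moves the barrier, counted from the minimum at the reactant end of the path, by 0.9 kcal/mol, which counts as about the same, both in electronic energy in the gas phase. Set against B3LYP-D3(BJ)/def2-SVP, ωB97M-V/def2-TZVP//B3LYP-D3(BJ)/def2-SVP lowers the barrier, counted from the minimum at the reactant end of the path, by 1.4 kcal/mol, both in electronic energy in the gas phase.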